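Look first at what sits on the reacting atoms. In the diene `[CH2:2]=[CH:9][C:8](=[CH2:7])Cl`, a chlorine sits on C8, next to the methylene end C7, while C9 carries a hydrogen and joins the other methylene end, C2. In the aldehyde `[O:6]=[CH:3]Cc1ccc(F)cc1`, the carbonyl carbon C3 carries a hydrogen and a methylene group, and that methylene links to a fluorine-bearing benzene ring. Here is the reaction as drawn: `Cl[C:8]([CH:9]=[CH2:2])=[CH2:7].Fc1ccc(C[CH:3]=[O:6])cc1>>Fc1ccc(C[C@@H:3]2[CH2:7][C:8](Cl)=[CH:9][CH2:2][O:6]2)cc1`. As drawn, from left to right, this step is a hetero-Diels-Alder reaction of a diene with a heterodienophile.

What changes? Two bonds form, C7-C3 and C2-O6, and a six-membered ring closes. C8-C9 rises to a double bond. C7-C8 drops to a single bond, C9-C2 drops to a single bond, and C3-O6 drops to a single bond.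

What would you guess from the structures alone? The forecaster reasoned that the aldehyde would be only weakly activated. It thought the strong carbon-oxygen pi bond and the oxygen lone pairs would oppose the approach of the diene. It argued that the chlorine would lower the diene's donor ability. The forecaster reasoned that trading two pi bonds for two sigma bonds would release energy. It expected less release than from an all-carbon cycloaddition.

Now for numbers. The setting, unless another is named: electronic energy, ωB97M-V/def2-TZVP//B3LYP-D3(BJ)/def2-SVP, the gas phase, with a barrier measured from the separated molecules. The calculation gives a barrier that comes to 23.3 kcal/mol above the separated molecules, in electronic energy at ωB97M-V/def2-TZVP//B3LYP-D3(BJ)/def2-SVP in the gas phase. On the climb, the blind forecast of 30.0 kcal/mol for the barrier in electronic energy above the separated molecules at ωB97M-V/def2-TZVP//B3LYP-D3(BJ)/def2-SVP in the gas phase was 6.7 kcal/mol too high.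

Which barrier do you quote, though? Move to zero-point energy and you find a barrier that comes to 25.3 kcal/mol above the separated molecules, in electronic energy with zero-point energy at ωB97M-V/def2-TZVP//B3LYP-D3(BJ)/def2-SVP in the gas phase. Enthalpy brings a barrier that comes to 24.4 kcal/mol above the separated molecules, in enthalpy at ωB97M-V/def2-TZVP//B3LYP-D3(BJ)/def2-SVP in the gas phase. Free energy brings a barrier that comes to 39.3 kcal/mol above the separated molecules, in free energy (harmonic, 1 atm) at ωB97M-V/def2-TZVP//B3LYP-D3(BJ)/def2-SVP in the gas phase. Treat the low modes separately and you find a barrier that comes to 39.9 kcal/mol above the separated molecules, in free energy (low modes after Grimme, 1 atm) at ωB97M-V/def2-TZVP//B3LYP-D3(BJ)/def2-SVP in the gas phase.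

The standard state of a free energy for dissolved molecules is the reference concentration, a fixed molarity for each species, at which that free energy is quoted. On that footing you get a barrier that comes to 37.4 kcal/mol above the separated molecules, in free energy (harmonic, 1 M) at ωB97M-V/def2-TZVP//B3LYP-D3(BJ)/def2-SVP in the gas phase, and with the low modes treated separately, a barrier that comes to 38.0 kcal/mol above the separated molecules, in free energy (low modes after Grimme, 1 M) at ωB97M-V/def2-TZVP//B3LYP-D3(BJ)/def2-SVP in the gas phase.

Now keep the geometries and change the level. On the geometries optimised at B3LYP-D3(BJ)/def2-SVP, the saddle point's and those of the minima on both sides, the barrier in electronic energy above the separated molecules in the gas phase comes to 16.8 kcal/mol at B3LYP-D3(BJ)/def2-SVP, 15.1 kcal/mol at PBE0-D3(BJ)/def2-SVP, 22.9 kcal/mol at ωB97X-D/6-311+G(d,p), 20.5 kcal/mol at ωB97X-D/def2-SVP and 23.3 kcal/mol at ωB97M-V/def2-TZVP. From B3LYP-D3(BJ)/def2-SVP to PBE0-D3(BJ)/def2-SVP//B3LYP-D3(BJ)/def2-SVP the barrier, counted from the separated molecules, falls by 1.7 kcal/mol; both barriers are in electronic energy in the gas phase. From B3LYP-D3(BJ)/def2-SVP to ωB97X-D/def2-SVP//B3LYP-D3(BJ)/def2-SVP the barrier, counted from the separated molecules, rises by 3.7 kcal/mol; both barriers are in electronic energy in the gas phase. From B3LYP-D3(BJ)/def2-SVP to ωB97X-D/6-311+G(d,p)//B3LYP-D3(BJ)/def2-SVP the barrier, counted from the separated molecules, rises by 6.1 kcal/mol; both barriers are in electronic energy in the gas phase.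

What does a continuum solvent do? The barrier, counted from the separated molecules, rises by 1.8 kcal/mol on the way from the gas phase into a conductor-like polarizable continuum model of acetonitrile, at B3LYP-D3(BJ)/def2-SVP, in electronic energy, and the barrier, counted from the separated molecules, rises by 1.6 kcal/mol on the way from the gas phase into the SMD (solvation model based on density) continuum model of acetonitrile, at B3LYP-D3(BJ)/def2-SVP, in electronic energy. Now the second solvent: the barrier, counted from the separated molecules, moves by 0.9 kcal/mol on the way from the gas phase into a conductor-like polarizable continuum model of toluene, at B3LYP-D3(BJ)/def2-SVP, in electronic energy: the two values count as about the same, and the barrier, counted from the separated molecules, rises by 1.1 kcal/mol on the way from the gas phase into the SMD (solvation model based on density) continuum model of toluene, at B3LYP-D3(BJ)/def2-SVP, in electronic energy.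

Where does the step lead? The path shows a -25.5 kcal/mol reaction energy between the minima at the two ends of the path, in electronic energy at ωB97M-V/def2-TZVP//B3LYP-D3(BJ)/def2-SVP in the gas phase. The geometry's own level gives a -23.2 kcal/mol reaction energy between the minima at the two ends of the path, in electronic energy at B3LYP-D3(BJ)/def2-SVP in the gas phase. The two sides show a -29.8 kcal/mol reaction energy between the separate, relaxed molecules of the two sides, in electronic energy at ωB97M-V/def2-TZVP//B3LYP-D3(BJ)/def2-SVP in the gas phase. The blind forecast of -19.0 kcal/mol for the reaction energy in electronic energy between the separate, relaxed molecules of the two sides at ωB97M-V/def2-TZVP//B3LYP-D3(BJ)/def2-SVP in the gas phase was 10.8 kcal/mol too high.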